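What happens in the step `CCOC(=O)[C:3]#[N+:8][S-:5].Fc1ccc([CH:6]=[O:4])cc1>>CCOC(=O)[C:3]1=[N:8][S:5][O:4][C@H:6]1c1ccc(F)cc1`, and how high is its barrier?

C3-C6 and S5-O4 have to form, and no bond breaks outright as drawn. C6-O4 drops to a single bond, and C3-N8 is drawn triple on the left and double on the right. As drawn, from left to right, this step is a 1,3-dipolar cycloaddition of a nitrile sulfide to a carbonyl group. This way round is one of two ways in which these two partners could add; calculation alone does not settle which way such partners take in an experiment. Partner A is `CCOC(=O)[C:3]#[N+:8][S-:5]`, which bears C3, S5 and N8, and partner B is `[O:4]=[CH:6]c1ccc(F)cc1`, which bears O4 and C6.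

Now the surroundings of the reacting atoms. C3 carries the ester group and is joined to N8, and S5 stands at the end of the chain that runs from C3 through N8. Partner A has formal charges, plus on N8 and minus on S5, and the product has none. C6 carries a hydrogen and a fluorophenyl ring, and O4 is bonded to C6 alone. The product contains a five-membered ring. Three questions are open. How far have the new bonds come at the saddle point? Which partner gives up electrons on the way there? What does it cost to bend each partner into shape, and how high is the barrier?

The charges are IAO charges and the bond orders are of Wiberg's kind, in the IAO basis, at B3LYP-D3(BJ)/def2-SVP. The optimised saddle point has a single imaginary frequency of 446i cm-1. There the two new bonds stand at 1.95 Å for C3-C6 and 2.40 Å for S5-O4 at the transition state. The finished ring has C3-C6 measuring 1.54 Å at the product end of the path and S5-O4 measuring 1.72 Å. As for progress, C3-C6 has made 48% of its change in bond order at the transition state, and S5-O4 has made 36% of its change in bond order. The two drawn multiple bonds stand at C3-N8 with a bond order of 1.96 and C6-O4 with a bond order of 1.47. The structure has a synchronicity of 0.85 at the transition state. Along the path as a whole, the saddle point is central, and the path has a single stage.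

Next comes the direction of electron flow. In the calculation, partner A has given up 0.19 e of charge at the transition state, and partner B has taken up 0.19 e of charge at the transition state. One atom of partner A can be followed directly: the path starts with S5 with a charge of -0.02 e at the reactant end of the path and reaches S5 with a charge of 0.31 e at the transition state. The frontier orbitals offer two pairings, and the gap from the HOMO of partner A to the LUMO of partner B at B3LYP-D3(BJ)/def2-SVP, 4.5 eV, is smaller than the gap from the HOMO of partner B to the LUMO of partner A at B3LYP-D3(BJ)/def2-SVP, 4.9 eV.

That leaves the energies. Here energies are given in free energy (low modes after Grimme, 1 atm) at ωB97M-V/def2-TZVP//B3LYP-D3(BJ)/def2-SVP in the gas phase and a barrier is counted from the complex of the two partners, unless something else is named. Bending the partners into their saddle-point shapes has a price, and the electronic distortion energy of partner A at B3LYP-D3(BJ)/def2-SVP in the gas phase, 23.3 kcal/mol, is larger than that of partner B, 10.9 kcal/mol. Set against this cost is an electronic interaction energy of -22.6 kcal/mol between the two distorted partners at the transition state at B3LYP-D3(BJ)/def2-SVP in the gas phase. The 23.3 kcal/mol of electronic energy to distort partner A, the 10.9 kcal/mol of electronic energy to distort partner B and the electronic interaction energy of -22.6 kcal/mol between them add up to the barrier of 11.6 kcal/mol in electronic energy above the separated molecules at B3LYP-D3(BJ)/def2-SVP in the gas phase.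

In free energy, the climb from the complex comes out as a 22.7 kcal/mol barrier in free energy (low modes after Grimme, 1 atm) above the complex of the two partners at ωB97M-V/def2-TZVP//B3LYP-D3(BJ)/def2-SVP in the gas phase. The step ends with a -18.8 kcal/mol reaction energy in free energy (low modes after Grimme, 1 atm) between the minima at the two ends of the path at ωB97M-V/def2-TZVP//B3LYP-D3(BJ)/def2-SVP in the gas phase.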